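Reading `C[B:1](C)[O:2][CH:6]=[CH2:8].C[C@@H](C(F)(F)F)[CH:9]=[O:7]>>C[C@@H](C(F)(F)F)[C@@H:9]([CH2:8][CH:6]=[O:2])[O:7][B:1](C)C` from the groups inward: two methyl groups sit on B1, and O2 ties that boron to a vinyl unit, with a hydrogen on C6 and C8 as the methylene end. The aldehyde carbon C9 bears a hydrogen and stands next to a stereocentre carrying a methyl group, a hydrogen and a trifluoromethyl group. The step drawn here, read from left to right, is an aldol addition of a boron enolate to an aldehyde over a ring of six in which boron passes from the enolate's oxygen to the aldehyde's. Left side: two separate molecules, the enolate and the aldehyde. Right side: one open-chain molecule, with an aldehyde group at one end and a dimethylboron unit on the oxygen at C9. New on the product side are C8-C9, which joins the two carbon skeletons, and B1-O7, which links boron to the former aldehyde oxygen. O2-B1 is gone. C8-C6 drops to a single bond, C6-O2 rises to a double bond, and O7-C9 drops to a single bond. C6 and O2 now make up the product's aldehyde group, and C8 is a methylene between C6 and C9. In the product, C9 carries four different groups: a hydrogen, O7, C8 and the carbon bearing the trifluoromethyl group. It is drawn with a defined configuration, right beside that neighbouring stereocentre. The two levels differ in how the energy is computed, not in the structures: the geometries are those of B3LYP-D3(BJ)/def2-SVP; the comparison is of electronic energies in the gas phase; reaction energies are differences between the separate, relaxed molecules of the two sides. The reaction energy of this step is -27.4 kcal/mol at M06-2X/def2-TZVP, -28.5 kcal/mol at ωB97M-V/def2-TZVP, a shift of -1.1 kcal/mol. Within the class, over 70 counted steps, the shift has its median at -0.8 kcal/mol; -1.3 kcal/mol to -0.2 kcal/mol holds eight of ten; this step, one of those counted, lies inside that span. On a further step of the class, its reaction energy at M06-2X/def2-TZVP less 0.8 kcal/mol stands for the one at ωB97M-V/def2-TZVP, allowing 0.6 kcal/mol, as far as that span reaches from the median; it is the shift's spread that the margin measures: how near either level comes to the true value is another matter; the margin, 0.6 kcal/mol, is more than half of the median's 0.8 kcal/mol: the rule tells which way the reaction energy shifts rather than by how much. Applied to this step, the rule turns -27.4 kcal/mol into -28.2 kcal/mol (less 0.8 kcal/mol); the calculation at ωB97M-V/def2-TZVP has -28.5 kcal/mol, 0.3 kcal/mol away, inside the margin; taken over unchanged, the value at M06-2X/def2-TZVP would lie 1.1 kcal/mol from the one at ωB97M-V/def2-TZVP.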